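`CS(=O)(=O)[C:10](C)=[CH2:1].C[C:7](=[O:6])[O:4][OH:5]`

Structures first. C10, the inner alkene carbon, carries a methyl group and a methanesulfonyl group, the sulfur bonded straight to it, and it has no hydrogen; its partner C1 is a bare methylene end. The whole reaction as drawn: `CS(=O)(=O)[C:10](C)=[CH2:1].C[C:7](=[O:6])[O:4][OH:5]>>CS(=O)(=O)[C@:10]1(C)[CH2:1][O:5]1.C[C:7]([OH:6])=[O:4]`. The step drawn here, read from left to right, is an epoxidation of an alkene by a peracid (the Prilezhaev reaction).

The alkene is `[CH2:1]=[C:10](C)S(C)(=O)=O`, and its sulfur bears two oxo oxygens and a methyl group of its own beside the bond to C10. The peracid is peracetic acid, `C[C:7](=[O:6])[O:4][OH:5]`. Its chain runs from a methyl group to C7, which holds the carbonyl oxygen O6, then on to O4 and to the terminal oxygen O5, and O5 carries the hydrogen H5.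

O5 is the atom that crosses over to the alkene: C1-O5 forms and C10-O5 forms, and the C1-C10 bond drops to a single bond. On the peracid side the O5-O4 bond breaks, and the O5-H5 bond breaks in the same step. H5 lands on the carbonyl oxygen, where H5-O6 forms. O4-C7 rises to a double bond and C7-O6 drops to a single bond, which passes the carbonyl role from O6 to O4. That makes three bonds formed and two broken. The sulfonyl group and the methyl group on C10 take part in none of these changes as drawn.

New on the alkene side is an epoxide, `C[C@@:10]1(S(C)(=O)=O)[CH2:1][O:5]1`, a three-membered ring of C1, C10 and O5, with C10 drawn as a stereocentre that keeps its methyl and sulfonyl groups. The peracid leaves as acetic acid, `CC(=O)O`.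

Electronic energies in the gas phase, barriers from the separated molecules; both levels on geometries from B3LYP-D3(BJ)/def2-SVP. At B3LYP-D3(BJ)/def2-SVP this step's barrier is 12.8 kcal/mol, at B3LYP-D3(BJ)/def2-TZVP 15.8 kcal/mol: a move by +3.0 kcal/mol. Among the 176 steps of its class computed alike the median move is +1.9 kcal/mol; between +0.8 kcal/mol and +3.0 kcal/mol lie eight of ten: this step lies at the upper edge of that span. For a next step of this class computed alike: add the class's median to the barrier at B3LYP-D3(BJ)/def2-SVP and allow for 1.1 kcal/mol: in eight of ten or more of these steps the sum lay that near the barrier at B3LYP-D3(BJ)/def2-TZVP. On this step itself 12.8 kcal/mol with the median added gives 14.7 kcal/mol, 1.1 kcal/mol from the 15.8 kcal/mol at B3LYP-D3(BJ)/def2-TZVP: within that allowance; without the median added the miss is 3.0 kcal/mol; this step is itself among the 176 steps counted.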